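`Clc1cccc([C:9]2=[C:5](Cl)[C:7](=[O:10])[C:4](=[O:3])[O:1]2)c1`

Start with the ring. The reactant is a ring of five atoms: O1, C4, C7, C5 and C9. C4 and C7 are neighbours, and each carries a carbonyl oxygen, O3 on C4 and O10 on C7. C5 bears a chlorine. C9 bears a phenyl ring with a chlorine of its own, and C9 is joined to the ring oxygen O1 and double-bonded to C5. That places C4 between O1 and C7, with O3 as its third neighbour.

The step as drawn: `Clc1cccc([C:9]2=[C:5](Cl)[C:7](=[O:10])[C:4](=[O:3])[O:1]2)c1>>[O+:3]#[C-:4].Clc1cccc([C:9](=[O:1])[C:5](Cl)=[C:7]=[O:10])c1`. As drawn, from left to right, this step is a loss of carbon monoxide from a furan-2,3-dione to an alpha-oxoketene.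

Now the bookkeeping from the drawing. O1-C4 breaks and C4-C7 breaks, and C4 leaves with O3 as the small molecule on the right-hand side. The ring is gone in the other product. O1-C9 rises to a double bond, C5-C9 drops to a single bond, C7-C5 rises to a double bond, and O3-C4 rises to a triple bond. C5 keeps its chlorine and C9 keeps its phenyl ring.

The saddle point and the minima on both sides were optimised at B3LYP-D3(BJ)/def2-SVP; every other level in these notes is a single point on those geometries. Two questions are open. How high is the barrier at the geometry's own level? And what does each of the other levels give for the barrier and the reaction energy?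

Barriers are counted from the reactant at its lowest located minimum; unless something else is named they are given in electronic energy, in the gas phase, at B3LYP-D3(BJ)/def2-SVP. For the geometry's own level, the calculation finds a barrier in electronic energy above the reactant at its lowest located minimum at B3LYP-D3(BJ)/def2-SVP in the gas phase that comes to 34.9 kcal/mol. The step as a whole carries a 28.6 kcal/mol reaction energy in electronic energy between the separate, relaxed molecules of the two sides at B3LYP-D3(BJ)/def2-SVP in the gas phase.

Stay with the same basis set for the next single point. It yields a barrier in electronic energy above the reactant at its lowest located minimum at B3LYP/def2-SVP//B3LYP-D3(BJ)/def2-SVP in the gas phase that comes to 35.5 kcal/mol. Its counterpart for the two sides is a 25.5 kcal/mol reaction energy in electronic energy between the separate, relaxed molecules of the two sides at B3LYP/def2-SVP//B3LYP-D3(BJ)/def2-SVP in the gas phase. Set against B3LYP-D3(BJ)/def2-SVP, B3LYP/def2-SVP//B3LYP-D3(BJ)/def2-SVP moves the barrier, counted from the reactant at its lowest located minimum, by 0.6 kcal/mol, which counts as about the same, both in electronic energy in the gas phase.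

The two remaining levels share a second basis set, so take them one functional at a time. The first of the pair comes out with a barrier in electronic energy above the reactant at its lowest located minimum at M06-2X/def2-TZVP//B3LYP-D3(BJ)/def2-SVP in the gas phase that comes to 34.3 kcal/mol. For the two sides it has a 21.4 kcal/mol reaction energy in electronic energy between the separate, relaxed molecules of the two sides at M06-2X/def2-TZVP//B3LYP-D3(BJ)/def2-SVP in the gas phase. Set against B3LYP-D3(BJ)/def2-SVP, M06-2X/def2-TZVP//B3LYP-D3(BJ)/def2-SVP moves the barrier, counted from the reactant at its lowest located minimum, by 0.6 kcal/mol, which counts as about the same, both in electronic energy in the gas phase.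

Last comes the other member of the pair, with a barrier in electronic energy above the reactant at its lowest located minimum at PBE0-D3(BJ)/def2-TZVP//B3LYP-D3(BJ)/def2-SVP in the gas phase that comes to 39.3 kcal/mol. Its entry for the two sides is a 31.8 kcal/mol reaction energy in electronic energy between the separate, relaxed molecules of the two sides at PBE0-D3(BJ)/def2-TZVP//B3LYP-D3(BJ)/def2-SVP in the gas phase. Set against B3LYP-D3(BJ)/def2-SVP, PBE0-D3(BJ)/def2-TZVP//B3LYP-D3(BJ)/def2-SVP raises the barrier, counted from the reactant at its lowest located minimum, by 4.4 kcal/mol, both in electronic energy in the gas phase.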